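`F[C:3]([CH:4]=[C:8]=[O:7])=[O:1].FC(F)(F)/[N:10]=[CH:2]/c1ccccc1`

One change only: the group on C3 is fluoro in `[O:7]=[C:8]=[CH:4][C:3](=[O:1])F` and methyl in `C[C:3](=[O:1])[CH:4]=[C:8]=[O:7]`, and the other reactant, `FC(F)(F)/[N:10]=[CH:2]/c1ccccc1`, is shared by both members. Where does that group sit relative to the reacting atoms? C3 forms no new bond of its own, but its bonds do change: O1-C3 drops to a single bond and C3-C4 rises to a double bond. O1, the oxygen on C3, is one end of a new bond: O1-C2 forms. Note to self: C2 carries the phenyl ring and stays bonded to N10, and N10 carries the trifluoromethyl group. The other new bond, C8-N10, forms at C8, two bonds along from C3, and C8 keeps its oxygen O7. In the same step C4-C8 and C2-N10 drop to single bonds. The product, `O=C1C=C(F)O[C@@H](c2ccccc2)N1C(F)(F)F` for fluoro and `CC1=CC(=O)N(C(F)(F)F)[C@H](c2ccccc2)O1` for methyl, is a six-membered ring.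

What does swapping fluoro for methyl do to the barrier? How far has each new bond come at the transition state, and is that the same in both members? Does the swap touch the new bond at O1, the one at C8, or both? What happens to the charge on the nitrogen?

For the energies: unless something else is named, an energy here is an electronic energy at ωB97M-V/def2-TZVP on geometries from B3LYP-D3(BJ)/def2-SVP in the gas phase, and a barrier is counted from the separated molecules. In the calculation, going from the fluoro member to the methyl member raises the barrier in electronic energy above the separated molecules at ωB97M-V/def2-TZVP//B3LYP-D3(BJ)/def2-SVP in the gas phase by 1.1 kcal/mol, from 5.4 kcal/mol to 6.5 kcal/mol.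

Now each member's transition state, bond by bond. The charges are IAO charges and the bond orders are of Wiberg's kind, in the IAO basis, at B3LYP-D3(BJ)/def2-SVP. Start with the bond beside the changed group: the share of its change in bond order that O1-C2 has made at the transition state of the methyl member, 12%, is larger than that at the transition state of the fluoro member, 4%. Then the bond at the other end of the forming ring: the share of its change in bond order that C8-N10 has made at the transition state of the fluoro member, 40%, is larger than that at the transition state of the methyl member, 28%. Within the fluoro member, C8-N10 is further along than O1-C2 at the transition state of the fluoro member. Placed on the path as a whole, the transition state is early in both members.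

On the product side, the calculation has it that the reaction energy in electronic energy between the separate, relaxed molecules of the two sides at ωB97M-V/def2-TZVP//B3LYP-D3(BJ)/def2-SVP in the gas phase for the fluoro member, -15.7 kcal/mol, is higher than that for the methyl member, -29.2 kcal/mol.

Charges on the reacting atoms come next. At the new bond from the carbonyl oxygen, the two members are about the same in the charge on O1 and the charge on C2, all at the transition state. The carbon end of the second new bond appears as C8 with a charge of 0.43 e at the transition state of the fluoro member, beside C8 with a charge of 0.45 e at the transition state of the methyl member. At the nitrogen end, the charge on N10 at the transition state of the methyl member, -0.31 e, is more negative than that at the transition state of the fluoro member, -0.24 e.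

Does the charge on N10 go along with the barrier here?

In this pair the lower barrier in electronic energy above the separated molecules at ωB97M-V/def2-TZVP//B3LYP-D3(BJ)/def2-SVP in the gas phase goes with the less negative charge on N10 at the transition state.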